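`CC[N+:8](=[CH2:3])[C-:7](C#N)[C:2](C(OC)OC)=[O:4]`

One bond has to be made, C3-O4, and as drawn none has to be broken: `CC[N+:8](=[CH2:3])[C-:7](C#N)[C:2](C(OC)OC)=[O:4]>>CC[N:8]1[CH2:3][O:4][C:2](C(OC)OC)=[C:7]1C#N`. As drawn, from left to right, this step is a ring closure of an acyl azomethine ylide to a 4-oxazoline.

Read the left side atom by atom. C3 is a methylene end, joined by a double bond to N8, and N8 carries the ethyl group and the formal positive charge. C7 carries the formal negative charge and the cyano group, and it is bonded to N8 on one side and to C2 on the other. C2 bears the dimethoxymethyl group and the carbonyl oxygen O4. So the chain runs C3, N8, C7, C2, O4, and its two ends are the atoms that meet.

The right side shows a five-membered ring. There N8-C3 drops to a single bond, C2-O4 drops to a single bond, and C7-C2 rises to a double bond. Both formal charges are gone on that side, the cyano group stays on C7 and the dimethoxymethyl group on C2.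

From here on the reasoning needs numbers. Unless the sentence names something else, read every energy as electronic energy at B3LYP-D3(BJ)/def2-SVP in the gas phase and every barrier as measured from the minimum at the reactant end of the path. In the same way, the bond orders are of Wiberg's kind, in the IAO basis. Along the path the bonds change in one stage.

How far apart do C3 and O4 stand on the climb, and what does that position cost? In the calculation, at 2% of the stretch of the path in which the bonds change, the electronic energy at B3LYP-D3(BJ)/def2-SVP in the gas phase is 5.6 kcal/mol above the minimum at the reactant end of the path, with C3-O4 at 2.40 Å (bond order 0.15).

Where does the transition state lie? Along the computed path, the transition state is reached at 47% of the stretch of the path in which the bonds change.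

How high does it stand? The calculation finds a barrier of 7.9 kcal/mol above the minimum at the reactant end of the path, in electronic energy at B3LYP-D3(BJ)/def2-SVP in the gas phase. Beside it stands a barrier of 6.3 kcal/mol above the minimum at the reactant end of the path, in electronic energy at ωB97M-V/def2-TZVP//B3LYP-D3(BJ)/def2-SVP in the gas phase.

How far has the forming bond between C3 and O4 come at that point? In the computed saddle point, at the transition state the forming bond stands at 35% of its change in bond order; under 40% counts as early and over 60% as late, so it is early; the per cent of the stretch measures something else, the place on the way.

The atoms to look at are again C3 and O4: at 49% of the stretch of the path in which the bonds change, the electronic energy at B3LYP-D3(BJ)/def2-SVP in the gas phase is 7.8 kcal/mol above the minimum at the reactant end of the path, with C3-O4 at 2.00 Å (bond order 0.40). At 49% of that stretch the path is not yet at its end: the energy there lies 11.6 kcal/mol above the minimum at the product end of the path. The step as a whole comes out with a reaction energy that comes to -3.8 kcal/mol between the minima at the two ends of the path, in electronic energy at B3LYP-D3(BJ)/def2-SVP in the gas phase.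

At what place on the stretch is C3-O4 at the midpoint of its change? C3-O4 reaches half of its change at 60% of the stretch of the path in which the bonds change.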